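`C/[N+:8]([O-:5])=[CH:6]/C1CC1.C/[CH:1]=[CH:4]\[N+](=O)[O-]`

Start with the ring of five atoms in which the bonds change: O5, N8 and C6 from one molecule, C1 and C4 from the other. You have the reaction as drawn, with labels on the reacting atoms: `C/[N+:8]([O-:5])=[CH:6]/C1CC1.C/[CH:1]=[CH:4]\[N+](=O)[O-]>>C[N:8]1[O:5][C@@H:1](C)[C@@H:4]([N+](=O)[O-])[C@H:6]1C1CC1`. As drawn, from left to right, this step is a 1,3-dipolar cycloaddition of a nitrone to an alkene.

Read the left side with me. In `C/[N+:8]([O-:5])=[CH:6]/C1CC1` you see N8 with a formal positive charge and a methyl group, O5 with a formal negative charge, and a double bond from N8 to C6, which bears the cyclopropyl ring. In `C/[CH:1]=[CH:4]\[N+](=O)[O-]` you see a double bond between C1, which bears a methyl group, and C4, which bears the nitro group. Now the right side. The molecule `C[N:8]1[O:5][C@@H:1](C)[C@@H:4]([N+](=O)[O-])[C@H:6]1C1CC1` has a five-membered ring: N8 is joined to O5, O5 to C1, C1 to C4, C4 to C6, and C6 back to N8. The methyl group stays on N8, the nitro group on C4 and the cyclopropyl ring on C6. Two bonds form: C6-C4 and O5-C1. C6-N8 drops to a single bond. C4-C1 drops to a single bond too. The transition state on this path is exo, with the nitro group as the reference.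

Two conventions come next, and you need both for the walk along the path. Here the level is B3LYP-D3(BJ)/def2-SVP in the gas phase, energies are told in electronic energy and a barrier is measured from the complex of the two partners, save where something else is named. By bond order is meant the Wiberg bond order in the IAO basis.

Now follow the two new bonds by their atoms, C6 to C4 and O5 to C1. How long are C6-C4 and O5-C1 in the middle of the stretch? 50% into the stretch of the path in which the bonds change, the electronic energy at B3LYP-D3(BJ)/def2-SVP in the gas phase stands at 13.6 kcal/mol above the complex of the two partners; C6-C4 is 2.30 Å long (bond order 0.31), O5-C1 is 1.89 Å long (0.48).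

Where does the transition state lie? The transition state comes at 51% of the stretch of the path in which the bonds change. How high is it? The calculation gives a barrier of 13.6 kcal/mol in electronic energy above the complex of the two partners at B3LYP-D3(BJ)/def2-SVP in the gas phase. Beside that stands a barrier of 15.1 kcal/mol in electronic energy above the complex of the two partners at ωB97M-V/def2-TZVP//B3LYP-D3(BJ)/def2-SVP in the gas phase. How far have the two forming bonds come there? The two forming bonds have made 41% of their change in bond order at the transition state, on average: by that measure (under 40% early, over 60% late) it is central; where it lies on the way, in per cent of the stretch, is another measure. Along the path the bonds change in one stage.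

Go on along the path and keep your eye on C6, C4, O5 and C1. 76% into the stretch of the path in which the bonds change, the electronic energy at B3LYP-D3(BJ)/def2-SVP in the gas phase stands at 3.9 kcal/mol above the complex of the two partners; C6-C4 is 1.97 Å long (bond order 0.66), O5-C1 is 1.59 Å long (0.80). The path goes on beyond the point at 76% of that stretch: the energy there is still 19.4 kcal/mol above the minimum at the product end of the path. The step as drawn comes to a -15.5 kcal/mol reaction energy in electronic energy between the minima at the two ends of the path at B3LYP-D3(BJ)/def2-SVP in the gas phase.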